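`C[N:3]([CH2:8][CH:6]=[CH2:5])[C:4](c1ccccn1)=[CH2:9]>>C/[N:3]=[C:4](\c1ccccn1)[CH2:9][CH2:5][CH:6]=[CH2:8]`

`C[Si](C)(C)[C:4]([N:3](C)[CH2:8][CH:6]=[CH2:5])=[CH2:9]>>C[Si](C)(C)/[C:4](=[N:3]\C)[CH2:9][CH2:5][CH:6]=[CH2:8]`

Each of the two reactions drawn here, read from left to right, is a Claisen-type [3,3]-sigmatropic rearrangement of an allyl vinyl or allyl aryl ether, sulfide or amine.

What stays the same in the 2-pyridyl member and the trimethylsilyl member is the frame of a tertiary amine. N3 carries a methyl group, an allyl group running C8, C6, C5 with its double bond between C6 and C5, and a vinyl unit in which C4 is joined to N3 and double-bonded to the end methylene C9. In each reaction a new bond forms between C9 and C5, and the N3-C8 bond breaks. In the same step C4-N3 rises to a double bond, C8-C6 rises to a double bond, C9-C4 drops to a single bond and C6-C5 drops to a single bond. The reacting atoms form a ring of six: N3, C4, C9, C5, C6 and C8. The one change is the group on C4. The 2-pyridyl member has a pyridine ring there, joined through the carbon next to its ring nitrogen. The trimethylsilyl member has a silicon atom bearing three methyl groups, joined to C4 through silicon. C4 stands next to N3, where a bond breaks, and next to C9, where a bond forms; the bond from C4 to the group neither forms nor breaks. Each product is an imine: N3 keeps its methyl group and is double-bonded to C4, and C4 carries the group and a four-carbon chain, C9, C5, C6, C8, that ends in a double bond between C6 and C8.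

Each structure is the one optimised at B3LYP-D3(BJ)/def2-SVP, whatever the level of its energy; electronic energy and the gas phase hold for every barrier here; the two barriers have one kind of zero: the reactant at its lowest located minimum; a gap is called only where it is larger than 1.0 kcal/mol.

The 2-pyridyl member's barrier stands at 34.1 kcal/mol and the trimethylsilyl member's at 37.1 kcal/mol at B3LYP-D3(BJ)/def2-SVP; the gap is 3.0 kcal/mol, and the lower barrier is the 2-pyridyl member's.

The barriers at ωB97M-V/def2-TZVP are 38.5 kcal/mol for the 2-pyridyl member and 41.5 kcal/mol for the trimethylsilyl member: the two lie 3.0 kcal/mol apart, and the 2-pyridyl member has the lower barrier.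

From B3LYP-D3(BJ)/def2-SVP to ωB97M-V/def2-TZVP the 2-pyridyl member's barrier moves by +4.4 kcal/mol and the trimethylsilyl member's by +4.4 kcal/mol: taken as the trimethylsilyl member's barrier less the 2-pyridyl member's, the gap is +3.0 kcal/mol before the change and after, no move to the tenth.

Among 1,459 counted pairs that 1,490 reactions of the class form, a single barrier moves by a median of 6.2 kcal/mol, the gap of a pair by a median of 0.5 kcal/mol, signs left aside; eight of ten gaps keep within 1.1 kcal/mol; counted over the 841 pairs whose gap is called at B3LYP-D3(BJ)/def2-SVP: the same order at ωB97M-V/def2-TZVP in 701, the other order in 2, too close to call in 138; the count holds this pair too.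

Where a further pair of the class comes in, what the gap is at B3LYP-D3(BJ)/def2-SVP serves as the estimate at ωB97M-V/def2-TZVP, and 1.1 kcal/mol is what eight of ten keep within; a single barrier is another matter: its median move, 6.2 kcal/mol, is at least twice the gap's, 0.5 kcal/mol; none of these numbers says how accurate either level is.

Worked on this pair: a move of 0.0 kcal/mol, within the 1.1 kcal/mol that eight of ten keep; the order of the two holds, with the 2-pyridyl member the lower at B3LYP-D3(BJ)/def2-SVP as at ωB97M-V/def2-TZVP.

How often such an estimate holds was counted on some computed cases of the class; for further cases it may hold less often.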